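`CC[N+:4](=[CH2:8])[O-:7].O=C(C(F)(F)F)[CH:2]=[CH2:5]`

The reacting atoms form a ring of five: C8, N4 and O7 of `CC[N+:4](=[CH2:8])[O-:7]`, and C2 and C5 of `O=C(C(F)(F)F)[CH:2]=[CH2:5]`. In the first molecule N4 carries an ethyl group and a formal positive charge, is drawn with a double bond to the methylene carbon C8, and is bonded to O7, which carries the formal negative charge. In the second molecule C2 and C5 are the two carbons of a terminal double bond. C2 bears the trifluoroacetyl group, and C5 is the methylene end. The product `CC[N:4]1[CH2:8][C@H:2](C(=O)C(F)(F)F)[CH2:5][O:7]1` is a saturated five-membered ring. To reach it, two new bonds are needed. C8-C2 forms between the two carbon atoms, and O7-C5 forms between the oxygen atom and the methylene end of the alkene. C8-N4 drops to a single bond, and C2-C5 drops to a single bond as well. In the computed geometry the arrangement at the transition state is exo, and the enone is s-cis.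

Three questions are open. Where on the path does the transition state lie? How far has each of the two new bonds come there? How high is the barrier?

Two conventions are needed on the way: charges are IAO charges and bond orders are Wiberg bond orders in the IAO basis. For the energies, energies are given in electronic energy at B3LYP-D3(BJ)/def2-SVP in the gas phase, unless something else is named, and a barrier is counted from the complex of the two partners.

The path is followed from the reactant end, and the place to look is the top of the energy profile, with attention to the two gaps that have to close. According to the calculation, the transition state comes at 49% of the stretch of the path in which the bonds change. The molecule at that place is described by the two distances and their bond orders: 49% into the stretch of the path in which the bonds change, the electronic energy at B3LYP-D3(BJ)/def2-SVP in the gas phase stands at 7.6 kcal/mol above the complex of the two partners; C8-C2 is 2.37 Å long (bond order 0.28), O7-C5 is 1.85 Å long (0.52). As for the two new bonds, O7-C5 is further along than C8-C2 at the transition state. For the carbon-oxygen contact, O7-C5 is half changed at 48% of the stretch of the path in which the bonds change. For the carbon-carbon contact, C8-C2 is half changed at 67% of that stretch. On the position of the saddle point, judged by how far the bond changes have come, the transition state is early. On the course of the whole event, along the path the bonds change in one stage.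

The height of the climb is then the next quantity. The path's own level yields a barrier of 7.6 kcal/mol in electronic energy above the complex of the two partners at B3LYP-D3(BJ)/def2-SVP in the gas phase. A single-point energy on the same geometries gives a barrier of 8.6 kcal/mol in electronic energy above the complex of the two partners at ωB97M-V/def2-TZVP//B3LYP-D3(BJ)/def2-SVP in the gas phase.

What remains is the product end of the path. There the things to look at are again the two new ring bonds, and the energy relative to the starting complex. Close to the end of the stretch, 97% into the stretch of the path in which the bonds change, the electronic energy at B3LYP-D3(BJ)/def2-SVP in the gas phase stands at 13.8 kcal/mol below the complex of the two partners; C8-C2 is 1.72 Å long (bond order 0.83), O7-C5 is 1.47 Å long (0.92).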